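`C[C@@H:9]1[CH2:7][C:5](c2c(F)c(F)c(F)c(F)c2F)=[N:6]1>>C/[CH:9]=[N:6]/[C:5](c1c(F)c(F)c(F)c(F)c1F)=[CH2:7]`

`C[C@@H:9]1[CH2:7][C:5](Br)=[N:6]1>>C/[CH:9]=[N:6]/[C:5](Br)=[CH2:7]`

The pair shown is made of two reactions of a single class: from left to right as drawn, a four-electron ring opening of a 1-azetine each time.

The pentafluorophenyl member and the bromo member share one skeleton on the left-hand side: a four-membered ring of three carbons and one nitrogen, with a methyl group on one ring carbon. Read by labels, the ring runs from C5 to N6 by a double bond, from N6 to C9 and from C9 to C7 by single bonds, and from C7 back to C5 by a single bond; C9 bears the methyl group and is a stereocentre, and C7 is a methylene carbon. On the right-hand side of each member stands an open chain with the atoms in the order C7, C5, N6, C9: a terminal methylene at C7 and an imine carbon at C9. The bond C7-C9 breaks, and the ring is gone. The stereocentre at C9 is gone as well. No pair of atoms that is unbonded on the left-hand side is bonded on the right-hand side. C7-C5 rises to a double bond, N6-C9 rises to a double bond, and C5-N6 drops to a single bond. The one group that is changed stands on C5: a pentafluorophenyl ring in the pentafluorophenyl member, joined through one of its carbons, and a bromine atom in the bromo member. On each side it sits on an atom whose bonds change, next to C7 and N6, and further off from C9.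

Only the medium changes; the reaction energies stay electronic and at B3LYP-D3(BJ)/def2-SVP; both reaction energies are defined alike: the difference between the reactant and the product, each at its lowest located minimum, with the left-hand side subtracted; lower means more negative or less positive, and a lower member is named only where the two differ by more than 1.0 kcal/mol; in the solvent model no structure is relaxed again: reactants and products stand as optimised in the gas phase.

In the gas phase the pentafluorophenyl member shows a reaction energy of -5.0 kcal/mol, the bromo member one of -8.7 kcal/mol; the two differ by 3.7 kcal/mol, with the bromo member the lower.

In a conductor-like polarizable continuum model of acetonitrile the reaction energy of the pentafluorophenyl member is -4.2 kcal/mol and that of the bromo member -7.5 kcal/mol, so that the bromo member lies 3.3 kcal/mol lower.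

The bromo member's reaction energy less the pentafluorophenyl member's equals the energy of an exchange on paper, in which the bromo member's reaction runs forwards and the pentafluorophenyl member's backwards.

Putting the conductor-like model of acetonitrile in place of the gas phase shifts the pentafluorophenyl member's reaction energy by +0.8 kcal/mol and the bromo member's by +1.2 kcal/mol: the difference goes from -3.7 kcal/mol to -3.3 kcal/mol, a change of 0.4 kcal/mol.

From 264 reactions of this class 313 pairs were formed and counted: by size, reaction energies shift by 0.9 kcal/mol in the median and differences change by 0.4 kcal/mol; eight in ten differences change by no more than 0.8 kcal/mol; of 232 pairs with a lower member in the gas phase, that member is still the lower in the conductor-like model of acetonitrile in 218, the other one in none, and the call is too close in 14; this pair was itself counted.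

Looking ahead to the next pair of this class, take the difference as it stands in the gas phase and use that value in the conductor-like model of acetonitrile: eight pairs out of ten stay within 0.8 kcal/mol; the ranking is kept in 218 of 232 ranked pairs; the 0.4 kcal/mol of a difference compares with 0.9 kcal/mol for a reaction energy on its own: at least double; what is measured is the change of medium, not the error of the continuum model.

Held against that rule, this pair's difference changes by 0.4 kcal/mol, within the rule's 0.8 kcal/mol; the ranking is the same both times: the bromo member lies lower in the gas phase and in the conductor-like model of acetonitrile.

How often such an estimate holds was counted on some computed cases of the class; for further cases it may hold less often.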